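`CC1(C#N)CC[C:8](=[O+:1][O-:6])CC1`

Question: how high is the barrier of the step drawn below, and how many correct numbers can its one saddle point carry? C8 is a carbon of a six-membered ring, with a ring methylene group on each side of it. It is double-bonded to O1, which bears a formal positive charge and is bonded in turn to O6, which bears a formal negative charge. The methyl and cyano groups both stand on the ring carbon opposite C8. The reaction as drawn is `CC1(C#N)CC[C:8](=[O+:1][O-:6])CC1>>CC1(C#N)CC[C:8]2(CC1)[O:1][O:6]2`. The step drawn here, read from left to right, is a closure of a carbonyl oxide to a dioxirane. C8-O6 forms as a new bond, and C8-O1 drops to a single bond. Both formal charges are gone from the product, which holds a three-membered ring of one carbon and two oxygen atoms.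

How high is the saddle point on the way to that ring? Does its height stay put when the kind of energy changes, and when the level changes on the same geometries? Unless something else is named, an energy here is an electronic energy at ωB97M-V/def2-TZVP on geometries from B3LYP-D3(BJ)/def2-SVP in the gas phase and a barrier is counted from the reactant at its lowest located minimum. On this convention, the calculation gives an 18.4 kcal/mol barrier in electronic energy above the reactant at its lowest located minimum at ωB97M-V/def2-TZVP//B3LYP-D3(BJ)/def2-SVP in the gas phase.

Now the kinds of energy, one at a time, starting from this bare electronic value. The first step away from it brings in zero-point energy, with a 17.8 kcal/mol barrier in electronic energy with zero-point energy above the reactant at its lowest located minimum at ωB97M-V/def2-TZVP//B3LYP-D3(BJ)/def2-SVP in the gas phase. Enthalpy comes next, as a 17.5 kcal/mol barrier in enthalpy above the reactant at its lowest located minimum at ωB97M-V/def2-TZVP//B3LYP-D3(BJ)/def2-SVP in the gas phase. For free energy, the saddle point stands at an 18.4 kcal/mol barrier in free energy (harmonic, 1 atm) above the reactant at its lowest located minimum at ωB97M-V/def2-TZVP//B3LYP-D3(BJ)/def2-SVP in the gas phase. The treatment of the low modes then gives an 18.2 kcal/mol barrier in free energy (low modes after Grimme, 1 atm) above the reactant at its lowest located minimum at ωB97M-V/def2-TZVP//B3LYP-D3(BJ)/def2-SVP in the gas phase. The standard state of a free energy for dissolved species is the reference concentration at which each species is taken to be present. With this reference, the harmonic treatment gives an 18.4 kcal/mol barrier in free energy (harmonic, 1 M) above the reactant at its lowest located minimum at ωB97M-V/def2-TZVP//B3LYP-D3(BJ)/def2-SVP in the gas phase. The low-mode treatment, with the same reference, gives an 18.2 kcal/mol barrier in free energy (low modes after Grimme, 1 M) above the reactant at its lowest located minimum at ωB97M-V/def2-TZVP//B3LYP-D3(BJ)/def2-SVP in the gas phase.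

What do the same geometries give when only the level of theory is changed? With the saddle point and the minima on both sides kept as optimised at B3LYP-D3(BJ)/def2-SVP, the barrier in electronic energy above the reactant at its lowest located minimum in the gas phase comes to 21.5 kcal/mol at B3LYP-D3(BJ)/def2-SVP, 20.9 kcal/mol at M06-2X/6-311+G(d,p), 21.7 kcal/mol at PBE0-D3(BJ)/def2-TZVP, 21.4 kcal/mol at ωB97X-D/6-311+G(d,p) and 18.4 kcal/mol at ωB97M-V/def2-TZVP. Each of three levels can also be set against the level of the geometries. For the first, in electronic energy in the gas phase, the change from B3LYP-D3(BJ)/def2-SVP to M06-2X/6-311+G(d,p)//B3LYP-D3(BJ)/def2-SVP moves the barrier, counted from the reactant at its lowest located minimum, by 0.6 kcal/mol: the two values count as about the same. For the second, in electronic energy in the gas phase, the change from B3LYP-D3(BJ)/def2-SVP to PBE0-D3(BJ)/def2-TZVP//B3LYP-D3(BJ)/def2-SVP moves the barrier, counted from the reactant at its lowest located minimum, by 0.2 kcal/mol: the two values count as about the same. For the third, in electronic energy in the gas phase, the change from B3LYP-D3(BJ)/def2-SVP to ωB97X-D/6-311+G(d,p)//B3LYP-D3(BJ)/def2-SVP moves the barrier, counted from the reactant at its lowest located minimum, by 0.1 kcal/mol: the two values count as about the same.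

Where does the step lead? The step has a -26.5 kcal/mol reaction energy in electronic energy between the minima at the two ends of the path at ωB97M-V/def2-TZVP//B3LYP-D3(BJ)/def2-SVP in the gas phase. It also has a -21.5 kcal/mol reaction energy in electronic energy between the minima at the two ends of the path at B3LYP-D3(BJ)/def2-SVP in the gas phase.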